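Student: Looking at `COC(=O)[C@:11]12[CH:5]=[CH:9][C@H:10]([CH2:1][CH2:3]1)[C:8](C#N)=[C:7]2C#N>>COC(=O)[c:11]1[cH:5][cH:9][cH:10][c:8](C#N)[c:7]1C#N.[CH2:1]=[CH2:3]`, which bonds have to be made and broken, and what stands on each side?

Tutor: Two bonds have to break, C11-C3 and C10-C1, and C1-C3 rises to a double bond. As drawn, from left to right, this step is a retro-Diels-Alder loss of an alkene from a bicyclooctadiene to an arene.

The reactant, `COC(=O)[C@:11]12[CH:5]=[CH:9][C@H:10]([CH2:1][CH2:3]1)[C:8](C#N)=[C:7]2C#N`, is a bicyclic molecule with C11 and C10 as its two bridgeheads. Three bridges of two carbons each join them: C5 and C9, doubly bonded to each other; C7 and C8, also doubly bonded; and C3 and C1, two methylene carbons joined by a single bond. C11 is bonded to C5, C7 and C3, and it carries a methyl ester group through the carbonyl carbon. C10 is bonded to C9, C8 and C1, and it carries one hydrogen. C7 and C8 each carry a cyano group, and C5 and C9 carry one hydrogen each.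

On the product side stand two separate molecules. Every pair of atoms bonded in them is already bonded in the reactant. The small one, `[CH2:1]=[CH2:3]`, is ethylene, made of C1 and C3 with their hydrogens. The large one, `COC(=O)[c:11]1[cH:5][cH:9][cH:10][c:8](C#N)[c:7]1C#N`, is a benzene ring built from the two bridgeheads and the four carbons of the two unsaturated bridges. In that ring the ester group on C11 and the cyano groups on C7 and C8 occupy three adjacent positions.

Only the level of the energy changes: the geometries are those of B3LYP-D3(BJ)/def2-SVP; a reaction energy is the difference between the separate, relaxed molecules of the two sides; the comparison is of electronic energies in the gas phase. For this step the calculation gives a reaction energy of 2.4 kcal/mol at B3LYP-D3(BJ)/def2-SVP and of 6.4 kcal/mol at ωB97M-V/def2-TZVP; that is a shift of +4.0 kcal/mol. Among the 149 steps counted for this class, the shift has its median at +3.6 kcal/mol; +2.4 kcal/mol to +5.3 kcal/mol holds eight of ten; this step is among those counted and lies inside that span. For a further step of this class, the class's rule gives its reaction energy at ωB97M-V/def2-TZVP as the one at B3LYP-D3(BJ)/def2-SVP plus 3.6 kcal/mol; the margin is 1.7 kcal/mol, as far as that span reaches from the median; the margin tells how well the one level can stand in for the other in this class, not how accurate either is. Applied to this step, the rule turns 2.4 kcal/mol into 6.0 kcal/mol (plus 3.6 kcal/mol); the value computed at ωB97M-V/def2-TZVP is 6.4 kcal/mol, a gap of 0.4 kcal/mol, inside the margin.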